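Which bonds have to be made and which broken, label by label? Read them off the reaction as drawn: `N[C:1](=O)[OH:4].CO[CH2:3]C>>CO[CH:3](C)[C:1](N)=O.[OH2:4]`. Sorted by what happens to the bonds, this step stands with steps that start from two molecules, from a public data set, recomputed alike, in which likewise a carbon-carbon bond forms, a hydrogen-oxygen bond forms, a carbon-hydrogen bond breaks and a carbon-oxygen bond breaks. The sorting looks at the changing bonds and at which of them share an atom, at nothing beyond in the molecules; the members hold up to 10 non-hydrogen atoms.

Now take the two molecules in turn. What is the molecule on the left? It is carbamic acid, `N[C:1](=O)[OH:4]`: C1 is a carbonyl carbon, and it bears an amino group, the doubly bonded oxygen and the hydroxyl oxygen O4. And its partner? That is ethyl methyl ether, `C[CH2:3]OC`, and the reacting carbon C3 is the methylene carbon of the ethyl group. You find on C3 the ether oxygen with its methyl group, the methyl group of the ethyl chain, a further hydrogen and H3. What happens to the bonds? C3-H3 breaks on the ether, and C1-O4 breaks on the acid. C3-C1 forms between the two molecules, and H3-O4 forms as well. At the saddle point the reacting atoms C3, C1, O4 and H3 form a ring of four atoms. What comes out? C3 now bears C1 where it bore H3, and C1 now bears C3 where it bore O4: you have the amide `CO[CH:3](C)[C:1](N)=O`. O4, with its own hydrogen and the former H3, is water, `O`.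

Geometries from B3LYP-D3(BJ)/def2-SVP; on them electronic energies in the gas phase, barriers from the separated molecules. At B3LYP/def2-SVP this step's barrier is 88.0 kcal/mol, at B3LYP-D3(BJ)/def2-SVP 82.2 kcal/mol: a move by -5.8 kcal/mol. For that change the class's median is -5.5 kcal/mol over 72 steps computed alike; eight of ten lie between -7.0 kcal/mol and -4.1 kcal/mol; this step lies inside that span. The barrier at B3LYP-D3(BJ)/def2-SVP of a next step computed alike is estimated by its barrier at B3LYP/def2-SVP with the class's median added, give or take 1.5 kcal/mol: the sum lay that near in eight of ten or more of the steps counted. Left as it stands, this step's 88.0 kcal/mol at B3LYP/def2-SVP lies 5.8 kcal/mol from its barrier at B3LYP-D3(BJ)/def2-SVP; with the median added the sum reads 82.5 kcal/mol and misses by 0.3 kcal/mol: within the allowance. The 72 steps counted include this step.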